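Read the drawings. The trifluoromethyl member is `O=[C:1]1[C@@H:9]2[C:3](C(F)(F)F)=[CH:6][C@H:2]([O:7]1)[C:8](C(F)(F)F)=[CH:5]2>>O=[C:1]=[O:7].FC(F)(F)[c:3]1[cH:9][cH:5][c:8](C(F)(F)F)[cH:2][cH:6]1`, and the methylthio member is `CS[C:8]1=[CH:5][C@@H:9]2[C:1](=O)[O:7][C@H:2]1[CH:6]=[C:3]2C(F)(F)F>>O=[C:1]=[O:7].CS[c:8]1[cH:2][cH:6][c:3](C(F)(F)F)[cH:9][cH:5]1`. Both reactants are bridged lactones. C1 is the carbonyl carbon, O7 is the ring oxygen, and C2 and C9 are the two bridgeheads: C2 carries O7, and C9 carries C1. C3-C6 and C5-C8 are drawn as double bonds. C3 carries a trifluoromethyl group in both members.

The one change sits on C8, which carries a trifluoromethyl group in one member and a methylthio group in the other. C8 is in neither of the two bonds that break, C9-C1 and C2-O7. It is bonded directly to C2, the carbon that loses O7, and it reaches C9, the other bridgehead, through C5. Carbon dioxide leaves, and the six-membered carbon ring ends as an arene.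

The forecaster reasoned that positive charge would build at C2 as C2-O7 stretched and, mistakenly, that it would spread onto C8, which is the middle carbon of an allyl unit; conjugation would carry such a charge to C5 and C3 instead. From that mistaken premise, it reasoned that a methylthio group on C8 should stabilize that charge through its sulfur lone pair. The forecaster expected a trifluoromethyl group on the same carbon to raise the barrier. The forecaster expected the methylthio member to have the lower barrier, and it guessed a gap between the two as well.

Energies are given in electronic energy at ωB97M-V/def2-TZVP//B3LYP-D3(BJ)/def2-SVP in the gas phase, unless something else is named, and a barrier is counted from the reactant at its lowest located minimum. The blind forecast that the methylthio member would have the lower barrier does not hold: the barrier in electronic energy above the reactant at its lowest located minimum at ωB97M-V/def2-TZVP//B3LYP-D3(BJ)/def2-SVP in the gas phase for the methylthio member, 23.1 kcal/mol, is higher than that for the trifluoromethyl member, 21.1 kcal/mol. As to the size of the gap, the blind forecast of 4.0 kcal/mol for the gap by which the methylthio member would lie below the other, both barriers taken in electronic energy above the reactant at its lowest located minimum at ωB97M-V/def2-TZVP//B3LYP-D3(BJ)/def2-SVP in the gas phase, came out 6.0 kcal/mol too large. Going from one member to the other, the barrier in electronic energy above the reactant at its lowest located minimum at ωB97M-V/def2-TZVP//B3LYP-D3(BJ)/def2-SVP in the gas phase of the methylthio member lies 2.0 kcal/mol above that of the trifluoromethyl member.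

Now the two transition states. The group stands on C8, one atom from C2. The bond to ask about is C2-O7, and then C9-C1. By bond order is meant the Wiberg bond order in the IAO basis, at B3LYP-D3(BJ)/def2-SVP. At the transition state of the trifluoromethyl member, C9-C1 is less advanced than C2-O7, and C2-O7 is further along than C9-C1 at the transition state of the methylthio member. Bond by bond, the two members are about the same in the C9-C1 distance, the C2-O7 distance, the share of its change in bond order that C9-C1 has made and the share of its change in bond order that C2-O7 has made, all at the transition state. For the place of the saddle point on the path, the transition state is central in both members.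

Then the end of the step, with carbon dioxide gone and the arene formed: the reaction energy in electronic energy between the separate, relaxed molecules of the two sides at ωB97M-V/def2-TZVP//B3LYP-D3(BJ)/def2-SVP in the gas phase for the trifluoromethyl member, -45.0 kcal/mol, is lower than that for the methylthio member, -42.4 kcal/mol.

One last entry for later me, on how far all this hangs on the method: the barrier in electronic energy above the reactant at its lowest located minimum at B3LYP-D3(BJ)/def2-SVP in the gas phase for the methylthio member, 17.8 kcal/mol, is higher than that for the trifluoromethyl member, 16.1 kcal/mol.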